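`O=[c:1]1[o:9][n:2][c:3](-[c:6]2ccccn2)[o:7]1`

Reading the drawing at the reacting atoms, a carbonyl group sits on C1, and a pyridine ring sits on C3, joined through C6, the pyridine carbon next to the ring nitrogen: `O=[c:1]1[o:9][n:2][c:3](-[c:6]2ccccn2)[o:7]1>>O=[C:1]=[O:9].c1cc[c:6]([N:2]=[C:3]=[O:7])nc1`.

As drawn, from left to right, this step is a loss of carbon dioxide from a dioxazolone to an isocyanate (the Lossen type).

The left side is a single molecule, `O=[c:1]1[o:9][n:2][c:3](-[c:6]2ccccn2)[o:7]1`, whose five-membered ring is made of C1, O9, N2, C3 and O7. The right side holds two molecules. One is carbon dioxide, `O=[C:1]=[O:9]`, built from C1, O9 and the carbonyl oxygen on C1. The other is the isocyanate, `[O:7]=[C:3]=[N:2][c:6]1ccccn1`, in which a chain of N2, C3 and O7 hangs on the pyridine ring at C6.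

Three bonds break. N2-O9 breaks, parting the ring nitrogen from the oxygen that leaves with C1. C1-O7 breaks as well, and O7 stays on C3. C6-C3 is lost, so the pyridine ring no longer stands on C3. One bond forms: C6-N2 is the new bond, and it puts the pyridine ring on the nitrogen. In the drawn products, C3-O7 rises to a double bond, and O9-C1 rises to a double bond. No hydrogen sits on any of the reacting atoms; all four hydrogens of the molecule are on the pyridine ring. N2 carries no substituent in the starting ring, and C6 is the one carbon that changes its partner.

In this class one molecule becomes two; everything here is at B3LYP-D3(BJ)/def2-SVP in the gas phase, the geometries and harmonic frequencies too; both reaction energies are taken between the separate, relaxed molecules of the two sides, the reactant side's energy being taken off the product side's; each species counts as an ideal gas at 1 atm, 298.15 K. The electronic reaction energy of this step, -47.1 kcal/mol, becomes -60.8 kcal/mol in free energy: the correction amounts to -13.7 kcal/mol. The entropy term alone comes to -12.3 kcal/mol: two molecules move and turn freely where one did, and what was vibration is now free motion; the remaining -1.4 kcal/mol of the correction comes from zero-point energy and thermal enthalpy. Over all 8,144 computed steps in which one molecule becomes two, whatever their class, none larger than 24 non-hydrogen atoms, around a median of -15.1 kcal/mol, four in five of the corrections lie from -17.1 kcal/mol to -13.3 kcal/mol; for a step whose class is not counted, that gives: electronic reaction energy less 15.1 kcal/mol, margin 2.0 kcal/mol. That margin comes from the steps counted, most of which lose a small molecule, and does not hold for every class: many steps that split a molecule take off about 18 kcal/mol. Among 256 counted steps of this class the median correction is -14.1 kcal/mol; -14.6 kcal/mol to -13.7 kcal/mol holds four in five; this step lies at the upper end of that range. Knowing the class sharpens the estimate: take 14.1 kcal/mol off the electronic reaction energy of a further step to reach the one in free energy, margin 0.5 kcal/mol, as far as that range reaches from the median; both margins are on the correction between the two kinds of energy, neither on the level's own error. On this step, by the count of molecules alone, -47.1 kcal/mol less 15.1 kcal/mol gives -62.2 kcal/mol, 1.4 kcal/mol from the computed -60.8 kcal/mol: inside the count's margin of 2.0 kcal/mol. With the class known, -47.1 kcal/mol less 14.1 kcal/mol comes to -61.2 kcal/mol, which leaves 0.4 kcal/mol to the computed -60.8 kcal/mol, inside the class's margin of 0.5 kcal/mol; here the class's rule comes nearer.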